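Let us begin at the reactant end of the path, with two separate molecules on the board. On the left we draw `[CH2:8]=[N+:4]=[N-:1]`. It is a chain of three heavy atoms: the methylene carbon C8, the central nitrogen N4 with its formal positive charge, and the terminal nitrogen N1 with its formal negative charge. On the right we draw `CC(=O)[C:6](C)=[CH2:3]`. Here C3 is the unsubstituted methylene end of the alkene, and C6 is the alkene carbon that carries both a methyl group and the acetyl group.

Now we draw the product, `CC(=O)[C@:6]1(C)[N:1]=[N:4][CH2:8][CH2:3]1`, and compare the connections. C8 is joined to C3, so C8-C3 forms. N1 is joined to C6, so N1-C6 forms. Those two links close a ring, and we can walk round it: C6, N1, N4, C8, C3 and back to C6. In the drawing, C8-N4 drops to a single bond, and C3-C6 drops to a single bond as well. C6 ends up with four different neighbours and becomes a stereocentre. The whole reaction on one line is `[CH2:8]=[N+:4]=[N-:1].CC(=O)[C:6](C)=[CH2:3]>>CC(=O)[C@:6]1(C)[N:1]=[N:4][CH2:8][CH2:3]1`.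

What is open? Where on the path does the transition state lie? How high is the barrier? How many stages does the path have? And where does each of the two new bonds stand as we go along?

We need two conventions for that. One concerns the bonds: by bond order is meant the Wiberg bond order in the IAO basis, by charge the IAO charge. The other concerns the energies: unless something else is named, an energy here is an electronic energy at B3LYP-D3(BJ)/def2-SVP in the gas phase, and a barrier is counted from the complex of the two partners.

We walk forward and stop on the way up the hill, with our eyes on the two gaps between the partners, one at the carbon end of the three-atom chain and one at its nitrogen end. In the calculation, at 24% of the stretch of the path in which the bonds change the electronic energy at B3LYP-D3(BJ)/def2-SVP in the gas phase is 11.1 kcal/mol above the complex of the two partners, with C8-C3 at 2.29 Å (bond order 0.25), N1-C6 at 2.58 Å (0.12).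

Next we look for the top. The computed path answers that the transition state lies at 33% of the stretch of the path in which the bonds change. On its character, judged by how far the bond changes have come, the transition state is early. The reacting atoms there form a ring of five atoms, and the acetyl carbonyl group lies s-cis to the reacting C3-C6 double bond. For its height the calculation finds a 12.1 kcal/mol barrier in electronic energy above the complex of the two partners at B3LYP-D3(BJ)/def2-SVP in the gas phase. On the same geometry, the second method returns a 14.2 kcal/mol barrier in electronic energy above the complex of the two partners at ωB97M-V/def2-TZVP//B3LYP-D3(BJ)/def2-SVP in the gas phase.

As for the stages, the path has a single stage.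

How do the two new bonds stand on the far side of the top? For the carbon end, C8-C3 is half changed at 39% of the stretch of the path in which the bonds change. For the nitrogen end, N1-C6 is half changed at 62% of that stretch.

What remains is the product end. There we look at the same two contacts again, now as edges of the closed ring, and we read the energy against the same zero. In the computed path, at 97% of the stretch of the path in which the bonds change the electronic energy at B3LYP-D3(BJ)/def2-SVP in the gas phase is 22.3 kcal/mol below the complex of the two partners, with C8-C3 at 1.55 Å (bond order 0.98), N1-C6 at 1.69 Å (0.82).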